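Which groups sit on or next to the reacting atoms in `O=S(=O)(c1ccccc1)[N:8]=[N+:4]=[N-:2].CC(=O)[C:1]#[CH:9]>>CC(=O)[c:1]1[n:8](S(=O)(=O)c2ccccc2)[n:4][n:2][cH:9]1`? The step drawn here, read from left to right, is a 1,3-dipolar cycloaddition of an azide to an alkyne.

What does the azide carry? In `[N-:2]=[N+:4]=[N:8]S(=O)(=O)c1ccccc1`, a chain of three nitrogens is bound through N8 to the sulfur of a sulfonyl group. That sulfur also bears two oxygens and a phenyl ring. N4, in the middle of the chain, carries the formal positive charge. N2, at the free end, carries the formal negative charge and has no substituent.

What does the alkyne carry? In `[CH:9]#[C:1]C(C)=O`, a terminal alkyne, C1 and C9 are joined by the triple bond. C1 bears an acetyl group, and the carbonyl carbon of that group stands directly next to this reacting atom. C9 bears one hydrogen.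

Which atoms are joined? The sulfonyl-bearing end of the azide meets the acetyl-bearing end of the alkyne: N8-C1 forms. The free end of the azide meets the hydrogen-bearing carbon: N2-C9 forms. As drawn, two bonds form and none breaks.

Which existing bonds change? C1-C9 is a triple bond in the alkyne, and N4-N2 and N8-N4 are double bonds in the azide. Each of them becomes a bond of the new ring.

What is new in the product? `CC(=O)[c:1]1[cH:9][n:2][n:4][n:8]1S(=O)(=O)c1ccccc1` contains a five-membered triazole ring made of C1, N8, N4, N2 and C9. In that ring, C1 bears the acetyl group, N8 bears the sulfonyl group and C9 keeps its hydrogen.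

Both barriers are electronic energies in the gas phase, counted from the separated molecules, on geometries from B3LYP-D3(BJ)/def2-SVP. 17.2 kcal/mol at B3LYP/def2-SVP, 8.0 kcal/mol at B3LYP-D3(BJ)/def2-SVP: this step's barrier moves by -9.2 kcal/mol between the two. Over 131 steps of the class, computed alike, that change has a median of -6.6 kcal/mol; its middle eight tenths run from -8.0 kcal/mol to -5.2 kcal/mol: this step lies under the lower end of that span. What to allow for on a next step of this class computed alike: 1.4 kcal/mol around the barrier at B3LYP/def2-SVP with the class's median added, as in eight of ten or more of these steps. This step's own sum, 10.6 kcal/mol, misses its barrier at B3LYP-D3(BJ)/def2-SVP by 2.6 kcal/mol: more than the allowance; with nothing added the two barriers lie 9.2 kcal/mol apart; this step is one of the 131 steps counted.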